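Start with the groups around the reacting atoms, as this reaction draws them: `COC[C:8](=[O:1])/[CH:3]=[C:4](/C(F)(F)F)[O:5][SiH:7](C)C>>COC/[C:8]([O:1][SiH:7](C)C)=[CH:3]/[C:4](C(F)(F)F)=[O:5]`. The step drawn here, read from left to right, is a 1,5-shift of a silyl group between the two oxygens of a silyl enol ether of a 1,3-dicarbonyl compound.

What sits on C4 in the reactant? You find a trifluoromethyl group and O5, and a double bond joins C4 to C3. C3 carries one hydrogen and has C4 and C8 as its two carbon neighbours. And what sits on C8? This is a ketone carbon: it has a double bond to O1, a single bond to C3, and a methoxymethyl group attached through its methylene end. Now look at silicon. Si7 bears one hydrogen and two methyl groups, and its fourth bond goes to O5. O1 has no bond to silicon in the reactant, and it is bonded to C8 alone.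

Which bonds change? Start at silicon, where O1-Si7 forms and O5-Si7 breaks. Then walk along the chain that links the two oxygens. O1-C8 drops to a single bond. C8-C3 rises to a double bond. C3-C4 drops to a single bond. C4-O5 rises to a double bond. No carbon-carbon bond forms or breaks in this step, and the chain of O1, C8, C3, C4 and O5 stays connected as drawn. Si7 carries its hydrogen and its two methyl groups across unchanged, and neither carbon substituent changes its place.

What is new in the product? C4 is now a ketone carbon bearing the trifluoromethyl group, and the dimethylsilyl group stands on O1, at the carbon that bears the methoxymethyl group.

Barriers from the reactant at its lowest located minimum, in electronic energy, in the gas phase, on geometries optimised at B3LYP-D3(BJ)/def2-SVP. Between B3LYP-D3(BJ)/def2-SVP and ωB97M-V/def2-TZVP this step's barrier moves by +0.2 kcal/mol: from 9.5 kcal/mol to 9.7 kcal/mol. For that change the class's median is +0.1 kcal/mol over 100 steps computed alike; eight of ten lie between -0.4 kcal/mol and +0.6 kcal/mol; this step lies inside that span. The class's median move, +0.1 kcal/mol, is small: what counts on a next step of this class computed alike is the allowance: the barrier at B3LYP-D3(BJ)/def2-SVP with the median added came within 0.5 kcal/mol of the barrier at ωB97M-V/def2-TZVP in eight of ten or more of these steps. For this step too the sum came within the allowance: 9.6 kcal/mol, 0.1 kcal/mol from its barrier at ωB97M-V/def2-TZVP; taken as it is, the barrier at B3LYP-D3(BJ)/def2-SVP misses that at ωB97M-V/def2-TZVP by 0.2 kcal/mol; this step is one of the 100 steps counted.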